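In `Clc1ccc(C[C:1]#[CH:3])cc1.C[S:2][OH:6]>>C[S@:2](/[CH:3]=[CH:1]/Cc1ccc(Cl)cc1)=[O:6]`, the bonds to be made are C1-H6 and C3-S2, and the bond to be broken is O6-H6. The step drawn here, read from left to right, is a syn addition of a sulfenic acid to an alkyne over five centres, giving the vinyl sulfoxide. The alkyne is `[CH:3]#[C:1]Cc1ccc(Cl)cc1`: a terminal triple bond between C1 and C3, where C3 bears one hydrogen and C1 bears a methylene group linked to a para-chlorophenyl ring. The sulfenic acid is `C[S:2][OH:6]`, in which S2 bears a methyl group and is singly bonded to O6, and O6 bears H6. In the product `C[S@@:2](=[O:6])/[CH:3]=[CH:1]/Cc1ccc(Cl)cc1`, C1-C3 is a double bond, and C1 bears the former H6 and the methylene group while C3 bears S2 and its original hydrogen. S2 now carries three groups, the methyl group, C3 and O6, with O6 doubly bonded to it as drawn, and S2 is drawn as a stereocentre. Across that double bond, S2 and the methylene group stand trans. The geometries come from B3LYP-D3(BJ)/def2-SVP; the barriers, electronic energies in the gas phase, count from the separated molecules. +6.7 kcal/mol: by so much this step's barrier moves from B3LYP-D3(BJ)/def2-SVP, 9.4 kcal/mol, to ωB97M-V/def2-TZVP, 16.1 kcal/mol. Computed alike, 338 steps of its class show a median move of +6.1 kcal/mol; between +5.4 kcal/mol and +6.8 kcal/mol fall eight of ten moves: this step lies inside that span. For a next step computed alike, put the ωB97M-V/def2-TZVP barrier at the B3LYP-D3(BJ)/def2-SVP barrier plus the class's median, allowance 0.7 kcal/mol: eight of ten or more of the counted steps lay inside. This step's own two misses: 6.7 kcal/mol with nothing added, 0.6 kcal/mol with the median added (15.5 kcal/mol against 16.1 kcal/mol); the second is within the allowance. The 338 steps counted include this step.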